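`Fc1cc(F)cc(-c2cc[n:3][c:1]([N:2]=[N+:5]=[N-:4])c2)c1`

One bond has to be made and none has to be broken as drawn: N3-N4 forms, between the ring nitrogen N3 and the terminal azide nitrogen N4. In the same step C1-N2, a single bond in the reactant, gains double-bond character. The reactant is `Fc1cc(F)cc(-c2cc[n:3][c:1]([N:2]=[N+:5]=[N-:4])c2)c1`, a pyridine with two substituents. Its ring nitrogen is N3, and the neighbouring ring carbon C1 carries the azide group through N2. The azide is a chain of three nitrogens, N2, N5 and N4, with N5 in the middle. As drawn, N5 bears a formal positive charge and N4 a formal negative charge. N3 carries no substituent, and C1 has no hydrogen. The second substituent is a phenyl ring on the ring carbon opposite N3, one ring carbon away from C1. This phenyl ring has two fluorine atoms, each meta to the carbon that links the two rings.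

The product is `Fc1cc(F)cc(-c2cc[n:3]3[n:4][n:5][n:2][c:1]3c2)c1`, an isomer of the reactant, in which no atom is lost or gained. Its bicyclic skeleton has a five-membered ring of four nitrogens and one carbon, fused to a six-membered ring of five carbons and one nitrogen. The two rings share the bond between the former pyridine nitrogen and the former azide-bearing carbon. In this skeleton N3 and C1 are the two fusion atoms, and the chain N2, N5, N4 now closes the five-membered ring, running around it from C1 back to N3. The formal charges of the azide are gone from the drawing. The difluorophenyl group stays on its original carbon of the six-membered ring, opposite N3, and both fluorine atoms stay where they were on the phenyl ring.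

This reaction's class has a card, which rests on 57 reactions of our own computing; each is, as drawn, an azide-tetrazole ring closure, and has a path that joins its two ends; all of them start from a 2-azidopyridine with a group at position 4. Energies are electronic energies at ωB97M-V/def2-TZVP//B3LYP-D3(BJ)/def2-SVP in the gas phase; a barrier counts from the minimum at the reactant end of the path. Eight of ten barriers of the card lie between 19.7 kcal/mol and 20.4 kcal/mol; the median is 20.1 kcal/mol. Tried on its own members, each left out in turn, the median of the others misses the calculated barrier by 0.2 kcal/mol on the mean; 100% of these estimates lie within two kcal/mol. Left out in its turn, this reaction is given 20.1 kcal/mol. Calculated, the barrier is 20.3 kcal/mol. Among the card's barriers this one lies at the upper edge of the span that holds eight of ten. The estimate is 0.2 kcal/mol too low; this miss is about as large as the card's mean error, 0.2 kcal/mol. At the saddle point, N3-N4 measures 1.97 Å to 1.99 Å in eight of ten of the card's reactions, 1.98 Å by the card's estimate and 1.97 Å in the calculation. Judged by how far the bond changes have come, the transition state is early.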